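Which bonds change when this nitrile sulfide meets cyclopentanone, and what margin do I keep on a further step of the same class?

Let us read the drawing patiently, from the reacting atoms outward: `N#CC[C:1]#[N+:4][S-:5].C1CC[C:7](=[O:3])C1>>N#CC[C:1]1=[N:4][S:5][O:3][C:7]12CCCC2`. At C1 sits a cyanomethyl group, a methylene carrying a cyano group, and C7 is the carbonyl carbon of the ketone, with a ring methylene on each side.

As drawn, from left to right, this step is a 1,3-dipolar cycloaddition of a nitrile sulfide to a carbonyl group.

This way round is one of two ways in which these two partners could add; calculation alone does not settle which way such partners take in an experiment.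

On the left stand two molecules. The nitrile sulfide `N#CC[C:1]#[N+:4][S-:5]` is an open chain in which C1 is triply bonded to N4, with a formal positive charge on N4 and a formal negative charge on S5. Cyclopentanone `[O:3]=[C:7]1CCCC1` is a five-membered ring ketone, its double bond lying between C7 and O3. On the right stands one molecule, `N#CC[C:1]1=[N:4][S:5][O:3][C:7]12CCCC2`, which holds two five-membered rings and carries no formal charges. Two bonds are new on the product side: C1-C7 forms between the two carbons, and S5-O3 forms between sulfur and oxygen. The new ring runs through C1, N4, S5, O3 and C7, and C7 is the atom shared with the carbocycle. No pair of atoms comes apart altogether. C1-N4, triple on the left, is a double bond on the right, and C7-O3 drops to a single bond.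

One set of geometries, optimised at B3LYP-D3(BJ)/def2-SVP, serves both levels; by reaction energy is meant the difference between the separate, relaxed molecules of the two sides; the comparison is of electronic energies in the gas phase.

For this step the calculation gives a reaction energy of -18.5 kcal/mol at B3LYP-D3(BJ)/def2-SVP and of -29.8 kcal/mol at ωB97M-V/def2-TZVP: a shift of -11.3 kcal/mol.

Over 63 counted steps of this class, the same change of level shifts the reaction energy by -8.3 kcal/mol in the median, by -10.0 kcal/mol to -6.9 kcal/mol in eight of ten; not among those counted, this step lies under that span.

For a further step of this class, take 8.3 kcal/mol off its reaction energy at B3LYP-D3(BJ)/def2-SVP to estimate the one at ωB97M-V/def2-TZVP; the margin is 1.7 kcal/mol, that span's farthest reach from its median; such a margin covers the move from one level to the other and says nothing of the error left at the second.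

Worked on this step, -18.5 kcal/mol less 8.3 kcal/mol makes -26.8 kcal/mol; the calculation at ωB97M-V/def2-TZVP has -29.8 kcal/mol, a gap of 3.0 kcal/mol, outside the margin.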